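Two carbonyl groups stand side by side in the molecule on the left of `C=C[C:4](=O)[C:9](=[O:8])[NH:2]O>>[O+:8]#[C-:9].C=C[C:4](=O)[NH:2]O`. The one at C4 is a ketone carbonyl with a vinyl group as its other substituent. The one at C9, with O8 as its oxygen, belongs to a hydroxamic acid, whose nitrogen N2 carries one hydrogen and one hydroxyl group. What is called its class here: steps of two public data sets, computed anew, whose bonds form, break and change in order between the same elements and in the same pattern as this one's.

The reactant `C=C[C:4](=O)[C:9](=[O:8])[NH:2]O` is an open chain that runs from the vinyl group through C4 and C9 to N2 and ends at the hydroxyl group. C4 is bonded to a vinyl carbon, its carbonyl oxygen and C9. C9 is bonded to C4, O8 and N2. N2 is bonded to C9, its hydrogen and the hydroxyl oxygen. On the right stand two molecules: `[C-]#[O+]`, which is carbon monoxide, and `C=CC(=O)NO`, the hydroxamic acid of acrylic acid.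

Two bonds break: C9-C4 and N2-C9. These two breaks release C9 from the chain with O8 still attached. C9-O8 rises to a triple bond, drawn with a formal minus charge on C9 and a formal plus charge on O8. One bond forms in the same step: N2-C4, the new bond of the second product. C4 now bears the vinyl group, its carbonyl oxygen and N2, and the carbonyl carbon is joined directly to the nitrogen. At the saddle point N2, C4 and C9 form a three-membered ring, and C9-O8 lies outside it.

Barriers from the minimum at the reactant end of the path, in electronic energy, in the gas phase, on geometries optimised at B3LYP-D3(BJ)/def2-SVP. At M06-2X/def2-TZVP this step's barrier is 62.8 kcal/mol, at ωB97M-V/def2-TZVP 61.9 kcal/mol: a move by -0.9 kcal/mol. In its class, 58 steps computed alike, the same change comes to +0.1 kcal/mol in the median and to between -0.9 kcal/mol and +0.8 kcal/mol in eight of ten: this step lies at the lower edge of that span. The class's median move, +0.1 kcal/mol, is small: what counts on a next step of this class computed alike is the allowance: the barrier at M06-2X/def2-TZVP with the median added came within 1.0 kcal/mol of the barrier at ωB97M-V/def2-TZVP in eight of ten or more of these steps. For this step the sum is 62.9 kcal/mol and the barrier at ωB97M-V/def2-TZVP 61.9 kcal/mol: 1.0 kcal/mol apart, within the allowance; with nothing added the two barriers lie 0.9 kcal/mol apart; this step is itself among the 58 steps counted.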